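On both sides of this step the cyclohexane ring stays as it is, with its methyl group, its isopropenyl group and the arm that carries a second alkene and ends in a pyridine ester. Neither of those outer alkenes touches cobalt in the drawing, and the pyridine nitrogen stays free of the metal as well.

`[CoH:5]<-1(<-[P:2](C)(c2ccccc2)C)(<-[CH2:1]=[CH:3]1[C@@]1(CC[C@H](C[C@H]1C(COC(c1ccncc1)=O)=C)C(C)=C)C)(<-[C-:4]#[O+])<-[C-]#[O+]>>[Co:5](<-[C-]#[O+])(<-[P:2](C)(C)c1ccccc1)(<-[C-:4]#[O+])[CH2:1][CH2:3][C@@]1(C)[C@@H](C[C@H](C(C)=C)CC1)C(=C)COC(=O)c1ccncc1`

The drawing shows an insertion of an alkene into a cobalt-hydrogen bond that gives the linear alkyl.

Read the left side first: Co5 carries H5 and holds C1-C3 side-on, and that alkene is the vinyl group on the quaternary ring carbon. The ligands on Co5 at the start include dimethylphenylphosphine and two carbon monoxide ligands.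

OrbMol v2 (a neural network potential) gave energies and coordinates; OrbMol v2 aims to copy ωB97M-V/def2-TZVPD, and a small network trained at that level on like steps corrected both geometries and energies.

On the right side, C1 is a methylene carbon held on Co5, and C3 now carries the former H5 and the ring. The moving atoms therefore sit in one patch: H5, Co5 and the alkene carbons. C3-H5 forms, and Co5-H5 and Co5-C3 pass into an agostic contact.

Does the hydrogen leave the metal altogether by the end? Though it is not drawn, at the end H5 and C3 are still held by Co5, an agostic contact. How does the alkene sit against the cobalt-hydrogen bond along the way? The alkene starts turned across the bond from Co5 to H5 and has not fully lined up at the saddle point. And where does the phosphine stand relative to the hydrogen? On Co5, P2 starts beside H5, and at the end it still stands beside H5.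

Now for the shape at the three points. How far has H5 travelled toward its new carbon? At the transition state C3-H5 is 1.69 Å, in the product form 1.17 Å. At the transition state the angle Co5-H5-C3 comes to 84°. Does the hydrogen stay on cobalt until late in the step? In the reactant form Co5-H5 is 1.47 Å, at the saddle point 1.49 Å, in the product form 1.74 Å. What about the metal's hold on C3? In the reactant form Co5-C3 is 2.11 Å, at the transition state 2.12 Å, in the product form 2.22 Å.

What happens to the alkene bond itself, and to the carbon that remains on the metal? C3-C1 is 1.39 Å in the reactant form, 1.41 Å at the saddle point and 1.50 Å in the product form. At the saddle point Co5-C1 is 2.06 Å, in the product form 1.96 Å.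

What do the ligands across the metal do meanwhile? Co5-P2 passes from 2.16 Å through 2.20 Å at the saddle to 2.23 Å. Take C4, the carbon of one carbonyl ligand. At the transition state Co5-C4 stands at 1.77 Å; it is 1.80 Å in the reactant form and 1.75 Å in the product form.

Now for the energies.

Barriers are counted from the starting minimum, in gas-phase electronic energy.

This step carries an 8.0 kcal/mol barrier.

The barrier rests on a single initial conformer.

End minus start is -0.9 kcal/mol, too little to call one the lower. Zero-point energy is missing from the electronic energies, while a hydrogen moves in this step. All three points were treated with paired spins, as a singlet. Forms with the ligands rearranged were not computed. No other reactive group of the molecule was tried.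

This is one step of the cycle, from a complex treated as already formed. The calculation did not choose which carbon ends on cobalt; the drawing set it.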